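`COC(=O)[c:2]1[n:8][n:5][cH:9][n:7][n:10]1.C[C:1]#[CH:11]`

Take the two bonds that have to be made, C2-C1 and C9-C11, in this reaction: `COC(=O)[c:2]1[n:8][n:5][cH:9][n:7][n:10]1.C[C:1]#[CH:11]>>COC(=O)[C@@:2]12[N:8]=[N:5][C@@H:9]([N:7]=[N:10]1)[CH:11]=[C:1]2C`. The step drawn here, read from left to right, is a Diels-Alder reaction of an azine with an alkyne. What is the azine? It is a six-membered ring of two carbons and four nitrogens, running C2, N8, N5, C9, N7, N10 and back to C2. C2 carries a methyl ester group, C9 carries a hydrogen, and you find these two carbons opposite each other in the ring. And the alkyne? It is propyne, with the triple bond C1-C11; C1 carries a methyl group and C11 a hydrogen. As drawn, the methyl-bearing carbon of the alkyne meets the ester-bearing carbon of the ring. What happens to the ring bonds? C2-N8, C2-N10, N5-C9 and N7-C9 each drop to a single bond, while N8-N5 and N10-N7 each rise to a double bond. Does any bond break outright? In the drawing, none does. What is new in the product? It is a bicyclic cage with C2 and C9 as bridgeheads, joined by three two-atom bridges, and C1-C11 is the double bond of the carbon bridge. C2 now bears the ester group, N8, N10 and C1; C9 bears its hydrogen, N5, N7 and C11.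

Harmonic frequencies, geometries and energies all come from B3LYP-D3(BJ)/def2-SVP; ideal gases, 1 atm each, 298.15 K; both barriers are heights above the separated molecules; throughout this class two molecules meet at the saddle point. To reach a free energy of activation the electronic barrier is corrected for zero-point energy, for thermal enthalpy and, through minus the temperature times its change, for entropy. In free energy the barrier of this step reads 24.2 kcal/mol, in electronic energy 9.9 kcal/mol: they differ by the correction, +14.3 kcal/mol. By itself the entropy term is +13.9 kcal/mol: two molecules that moved freely are one unit at the saddle point, and that motion is now vibration. The median of the corrections over 182 counted steps of this class is +14.5 kcal/mol; between +12.5 kcal/mol and +16.4 kcal/mol lie four of five; the step told here lies inside that range. Add 14.5 kcal/mol to a further step's electronic barrier to estimate its barrier in free energy; of the class's counted steps at least four in five lay within the margin, 2.0 kcal/mol. The rule's answer for this step is 24.4 kcal/mol, the calculated barrier 24.2 kcal/mol; they part by 0.2 kcal/mol: inside the margin.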